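Two bonds have to be made in `C1CC[CH:4]=[N+:5]([O-:9])C1.FC(F)(F)OC[C:6]#[CH:8]>>FC(F)(F)OC[C:6]1=[CH:8][O:9][N:5]2CCCC[C@@H:4]21`: C4-C6 and O9-C8. Look at what else the drawing asks of you. C4-N5 drops to a single bond, and C6-C8 goes from a triple bond to a double bond. The formal charges on N5 and O9 are gone in the product. What do you get from all this? A new ring of five atoms, running through C4, N5, O9, C8 and C6. N5 and C4 belong to the old six-membered ring as well, and the side chain with its trifluoromethyl group stays on C6.

The step drawn here, read from left to right, is a 1,3-dipolar cycloaddition of a nitrone to an alkyne.

So what is open? How high is the barrier of this step? And when somebody quotes that barrier to you, which kind of energy, which method and which medium stand behind it? Let us settle the ground rules: unless something else is named, barriers are counted from the complex of the two partners and given in electronic energy, in the gas phase, at ωB97M-V/def2-TZVP//B3LYP-D3(BJ)/def2-SVP. On that footing the calculation gives a barrier of 18.7 kcal/mol in electronic energy above the complex of the two partners at ωB97M-V/def2-TZVP//B3LYP-D3(BJ)/def2-SVP in the gas phase.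

Now walk through the kinds of energy. Zero-point energy is the energy of vibration that a molecule keeps even at absolute zero. Count it in and you have a barrier of 19.1 kcal/mol in electronic energy with zero-point energy above the complex of the two partners at ωB97M-V/def2-TZVP//B3LYP-D3(BJ)/def2-SVP in the gas phase. Back on the geometry's own method, the barrier, counted from the complex of the two partners, moves by 0.4 kcal/mol when electronic energy with zero-point energy takes the place of electronic energy at B3LYP-D3(BJ)/def2-SVP in the gas phase: the two values count as about the same. What about enthalpy? Here you find a barrier of 18.1 kcal/mol in enthalpy above the complex of the two partners at ωB97M-V/def2-TZVP//B3LYP-D3(BJ)/def2-SVP in the gas phase, and the barrier, counted from the complex of the two partners, moves by 0.6 kcal/mol when enthalpy takes the place of electronic energy at B3LYP-D3(BJ)/def2-SVP in the gas phase: the two values count as about the same. And free energy? The harmonic treatment brings a barrier of 21.4 kcal/mol in free energy (harmonic, 1 atm) above the complex of the two partners at ωB97M-V/def2-TZVP//B3LYP-D3(BJ)/def2-SVP in the gas phase, and the barrier, counted from the complex of the two partners, rises by 2.7 kcal/mol when free energy (harmonic, 1 atm) takes the place of electronic energy at B3LYP-D3(BJ)/def2-SVP in the gas phase. Now treat the low modes differently, and you reach a barrier of 20.5 kcal/mol in free energy (low modes after Grimme, 1 atm) above the complex of the two partners at ωB97M-V/def2-TZVP//B3LYP-D3(BJ)/def2-SVP in the gas phase. On the geometry's own method, the barrier, counted from the complex of the two partners, rises by 1.8 kcal/mol when free energy (low modes after Grimme, 1 atm) takes the place of electronic energy at B3LYP-D3(BJ)/def2-SVP in the gas phase. Then change the standard state. The harmonic route now shows a barrier of 21.4 kcal/mol in free energy (harmonic, 1 M) above the complex of the two partners at ωB97M-V/def2-TZVP//B3LYP-D3(BJ)/def2-SVP in the gas phase. The other route shows a barrier of 20.5 kcal/mol in free energy (low modes after Grimme, 1 M) above the complex of the two partners at ωB97M-V/def2-TZVP//B3LYP-D3(BJ)/def2-SVP in the gas phase.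

Next, keep the structures and change the method. Level after level on the same structures (the saddle point and the minima on both sides, from B3LYP-D3(BJ)/def2-SVP), the barrier in electronic energy above the complex of the two partners in the gas phase reads 15.9 kcal/mol at B3LYP-D3(BJ)/def2-SVP, 18.7 kcal/mol at M06-2X/6-311+G(d,p), 19.9 kcal/mol at M06-2X/def2-TZVP, 17.3 kcal/mol at ωB97X-D/def2-SVP and 18.7 kcal/mol at ωB97M-V/def2-TZVP. How far does each method stand from the one that made the geometry? From B3LYP-D3(BJ)/def2-SVP to ωB97X-D/def2-SVP//B3LYP-D3(BJ)/def2-SVP the barrier, counted from the complex of the two partners, rises by 1.4 kcal/mol; both barriers are in electronic energy in the gas phase. Next, from B3LYP-D3(BJ)/def2-SVP to M06-2X/6-311+G(d,p)//B3LYP-D3(BJ)/def2-SVP the barrier, counted from the complex of the two partners, rises by 2.8 kcal/mol; both barriers are in electronic energy in the gas phase. And from B3LYP-D3(BJ)/def2-SVP to M06-2X/def2-TZVP//B3LYP-D3(BJ)/def2-SVP the barrier, counted from the complex of the two partners, rises by 4.0 kcal/mol; both barriers are in electronic energy in the gas phase.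

What does a continuum around the molecules do to the barrier? At B3LYP-D3(BJ)/def2-SVP, in electronic energy, a conductor-like polarizable continuum model of toluene in place of the gas phase raises the barrier, counted from the complex of the two partners, by 1.4 kcal/mol, and at B3LYP-D3(BJ)/def2-SVP, in electronic energy, the SMD (solvation model based on density) continuum model of toluene in place of the gas phase raises the barrier, counted from the complex of the two partners, by 1.2 kcal/mol. For the other medium, at B3LYP-D3(BJ)/def2-SVP, in electronic energy, a conductor-like polarizable continuum model of acetonitrile in place of the gas phase raises the barrier, counted from the complex of the two partners, by 2.6 kcal/mol, and at B3LYP-D3(BJ)/def2-SVP, in electronic energy, the SMD (solvation model based on density) continuum model of acetonitrile in place of the gas phase raises the barrier, counted from the complex of the two partners, by 2.2 kcal/mol.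

Where does the step lead you?

The step shows a reaction energy of -40.0 kcal/mol in electronic energy between the minima at the two ends of the path at B3LYP-D3(BJ)/def2-SVP in the gas phase.

It also shows a reaction energy of -42.5 kcal/mol in electronic energy between the minima at the two ends of the path at ωB97M-V/def2-TZVP//B3LYP-D3(BJ)/def2-SVP in the gas phase.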